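What does the transition state of this step look like, and how high does it stand?

Begin with what the forecaster could see and what it could not. It had the drawn structures, the list of bonds that change, the level, the medium and the question put to it. It had no number from the calculation, neither an energy nor a distance. So let us look at the same drawing, as you would with only a pencil.

The step as drawn is `[CH2:3]=[N+:7]=[N-:9].CC(C)(C)O[CH:6]=[C:8](C)C>>CC(C)(C)O[C@H:6]1[N:9]=[N:7][CH2:3][C:8]1(C)C`.

As drawn, from left to right, this step is a 1,3-dipolar cycloaddition of a diazo compound to an alkene.

Partner A is `[CH2:3]=[N+:7]=[N-:9]`, which bears C3, N7 and N9, and partner B is `C[C:8](C)=[CH:6]OC(C)(C)C`, which bears C6 and C8.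

Read the labels along the chains. In partner A, C3 is the carbon end, N7 is the central nitrogen and N9 is the terminal nitrogen. In partner B, C6 carries the oxygen of the tert-butoxy group, and C8 carries two methyl groups. C3 joins C8 and N9 joins C6, so two bonds form, and the product holds a ring of five atoms: C3, N7, N9, C6 and C8. C3-N7 drops to a single bond, and C8-C6 drops to a single bond.

From this drawing the forecaster reasoned forward. It reasoned that the joining of two separate molecules would cost them their freedom of motion and should raise the free-energy barrier. The forecaster argued that partner A would seek an electron-poor alkene. It expected the tert-butoxy group to make partner B electron-rich, so that the orbital match should be poor. The forecaster thought that the two methyl groups on C8 would make the approach of C3 harder. It expected that to stretch the C3-C8 contact at the transition state and to push the barrier up further.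

On the lengths, the forecaster reasoned that C6 would be the open carbon toward which N9 should point. It expected N9-C6 to be the shorter of the two contacts and C3-C8 the longer one. The forecaster judged that neither bond would be close to its final length. It concluded that the partners should still be loosely joined and that the transition state would be central.

Now the calculation takes over, beginning with the energy. Unless something else is named, barriers are counted from the separated molecules and given in free energy (harmonic, 1 M), in the gas phase, at ωB97M-V/def2-TZVP//B3LYP-D3(BJ)/def2-SVP. The height of the saddle point is the next thing to settle. With the saddle point and the minima on both sides kept as optimised at B3LYP-D3(BJ)/def2-SVP, the barrier in free energy (harmonic, 1 M) above the separated molecules in the gas phase comes to 29.5 kcal/mol at B3LYP-D3(BJ)/def2-SVP, 36.0 kcal/mol at B3LYP/6-31G(d), 33.0 kcal/mol at ωB97X-D/6-311+G(d,p), 33.0 kcal/mol at ωB97X-D/def2-SVP and 33.7 kcal/mol at ωB97M-V/def2-TZVP. The blind forecast of 31.0 kcal/mol for the barrier in free energy (harmonic, 1 M) above the separated molecules at ωB97M-V/def2-TZVP//B3LYP-D3(BJ)/def2-SVP in the gas phase lies 2.7 kcal/mol under the calculated value. The step as a whole comes with a -21.0 kcal/mol reaction energy at ωB97M-V/def2-TZVP//B3LYP-D3(BJ)/def2-SVP in the gas phase, in free energy (harmonic, 1 M), between the separate, relaxed molecules of the two sides.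

Next comes the geometry of the saddle point, one forming bond at a time. The optimised structure has C3-C8 at 2.21 Å at the transition state. The forecast of 2.42 Å for C3-C8 is 0.21 Å longer than the calculated value. The nitrogen end of the new ring has N9-C6 at 2.37 Å. The forecast of 2.22 Å for N9-C6 is 0.15 Å shorter than the calculated value and counts as a hit. But the guess that N9-C6 would be the shorter of the two contacts does not hold: C3-C8 is the shorter one. The closed ring has C3-C8 at 1.54 Å at the product end of the path and N9-C6 at 1.51 Å.

Distances are one measure, and bonding is another. For the bonding itself, bond orders are Wiberg bond orders in the IAO basis and charges are IAO charges, at B3LYP-D3(BJ)/def2-SVP. The saddle point has a bond order of 0.35 for C3-C8 at the transition state and a bond order of 0.27 for N9-C6. The bonds already present in the partners stand at a bond order of 1.29 for C3-N7, a bond order of 1.48 for C8-C6 and a bond order of 2.24 for N7-N9.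

Now look at the charges. The carbon end of partner A carries a charge of -0.42 e on C3 at the reactant end of the path and a charge of -0.28 e on C3 at the transition state. The partners themselves carry a net charge of -0.01 e on partner A at the transition state and a net charge of 0.01 e on partner B at the transition state.

How far have the new bonds come? C3-C8 stands at 36% of its change in bond order at the transition state, and N9-C6 stands at 29% of its change in bond order. On average the two forming bonds stand at 32% of their change in bond order. Along the path the bonds change in one stage. As for the look of the saddle point as a whole, the blind forecast that the transition state would be central does not hold: this is an early transition state.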